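Every bond and every atom stays in place on both sides of this step, and the start and the end are drawn alike: `COc1cc(c2cc(-c3nc4sc(nn4c3)OC)oc2c1)OCc1c[s:5][c:7](n1)[CH:2]1[CH2:3][CH2:4][O:1][CH2:8][CH2:6]1`.

What happens here is a tetrahydropyran ring passing out of its chair.

The saturated ring runs C2-C3-C4-O1-C8-C6 and returns to C2, with O1 across the ring from C2. C3 and C6 flank C2, which carries the sole substituent on this ring, a thiazole bonded through C7. C7 lies between S5 and the thiazole nitrogen. The thiazole carbon bonded to that nitrogen on its far side holds a methylene and oxygen link to a benzofuran, and the benzofuran bears a methoxy group and a fused imidazole and thiadiazole pair with another methoxy group.

Both geometries and energies were produced by a neural network potential named OrbMol v2.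

The drawing leaves several questions open. How does the thiazole stand on C2 in the chair? Is this chair the lower one? What shape does the ring reach? Does the thiazole stay still while the ring moves? How much energy does the passage take?

In the chair, C7 on C2 is axial. Whether this chair is the lower of the two was not computed. A chair lies at the start and a twist-boat at the end. The group joined through C7-C2 turns as well.

The potential was trained to match ωB97M-V in def2-TZVPD.

In the chair the total pucker of the ring is 0.57 Å, at the saddle point 0.56 Å, in the twist-boat 0.77 Å.

Values are gas-phase electronic energy, counted from the starting minimum, unless said otherwise.

The passage from the chair to the saddle point carries a barrier of 9.6 kcal/mol in electronic energy, alongside a free energy barrier of 9.2 kcal/mol at 298 K (low modes after Grimme).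

The barrier belongs to a single starting conformer.

Counted from the start, the final form is 3.8 kcal/mol higher in electronic energy. The free energy of the step at 298 K comes to 3.0 kcal/mol. Counting from the twist-boat gives 5.8 kcal/mol in electronic energy for the reverse step.

This is the first leg of a ring inversion; the way on to the other chair was not computed.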